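In `CCOc1cccc(-[c:1]2[n:5][s:2][c:4](=O)[o:8]2)c1>>CCOc1cccc([C:1]#[N+:5][S-:2])c1.O=[C:4]=[O:8]`, the bonds to be broken are C1-O8 and S2-C4, and the bonds to be built up from ring bonds are C1-N5, drawn triple on the product side, and C4-O8, drawn double there.

The step drawn here, read from left to right, is a loss of carbon dioxide from a 1,3,4-oxathiazol-2-one to a nitrile sulfide.

What is the starting molecule? It is a five-membered ring of two carbons, one nitrogen, one sulfur and one oxygen, with a phenyl ring on one ring carbon and a carbonyl oxygen outside the ring on the other. The phenyl ring bears an ethoxy group, meta to the point of attachment. None of the five ring atoms carries a hydrogen.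

How are the ring atoms linked? C1 carries the phenyl ring and is bonded to N5 and O8 within the ring. N5 is bonded to S2, S2 is bonded to C4, and C4 closes the ring through O8. C4 also holds the carbonyl oxygen.

What stands on the product side? There are two separate molecules. One is the nitrile sulfide `CCOc1cccc([C:1]#[N+:5][S-:2])c1`, an open chain of C1, N5 and S2 on the phenyl ring, with a formal positive charge on N5 and a formal negative charge on S2. The other is carbon dioxide, `O=[C:4]=[O:8]`, in which C4 has two partners, O8 and the former carbonyl oxygen.

What do the end atoms of the chain carry? S2 is terminal, with N5 as its one partner. C1 has two neighbours on the product side, N5 and the phenyl carbon.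

Each reaction energy is taken between the separate, relaxed molecules of the two sides; all energies are electronic energies in the gas phase; one set of geometries, optimised at B3LYP-D3(BJ)/def2-SVP, serves both levels.

This step's reaction energy reads 14.0 kcal/mol at B3LYP-D3(BJ)/def2-SVP and 20.9 kcal/mol at ωB97M-V/def2-TZVP: a shift of +6.9 kcal/mol.

In this class, with 261 steps counted, the shift has a median of +7.5 kcal/mol, eight of ten from +6.1 kcal/mol to +9.0 kcal/mol; among those counted, this step lies inside that span.

On a further step of the class, the reaction energy at ωB97M-V/def2-TZVP is estimated as the one at B3LYP-D3(BJ)/def2-SVP plus 7.5 kcal/mol; 1.5 kcal/mol is the margin, as far as that span reaches from the median; such a margin covers the move from one level to the other and says nothing of the error left at the second.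

On this step: 14.0 kcal/mol plus 7.5 kcal/mol gives 21.5 kcal/mol; the calculation at ωB97M-V/def2-TZVP has 20.9 kcal/mol, 0.6 kcal/mol away, inside the margin.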